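Take nothing on trust and begin with what is drawn: `COC[CH2:5][OH:3].CCC/[CH:4]=[N:8]/C>>COC[CH:5]=[O:3].CCC[CH2:4][NH:8]C`. C5 carries the hydroxyl oxygen O3, the hydrogen H5, a second hydrogen and a methylene group that leads on to a methoxy group. O3 bears H3. C4 is the imine carbon: it carries a propyl chain and a hydrogen, and a double bond joins it to N8. N8 bears a methyl group and no hydrogen. Two bonds must form, H5-C4 and H3-N8, and two must break, H5-C5 and O3-H3. C5-O3 rises to a double bond, and C4-N8 drops to a single bond. As drawn, from left to right, this step is an uncatalysed transfer of two hydrogens from an alcohol to an imine.

From these structures the forecaster reasoned that H3 would move to N8 as a proton and H5 to C4 with its electron pair. It argued that nitrogen should take up the mobile hydroxyl proton readily. The forecaster expected H3-N8 to change before H5-C4. As H3 reached N8, the imine should polarise and pull H5 away from C5. The forecaster pictured the path in two stages, a proton shift with that polarisation and then the hydride shift. It reasoned that the hydride shift would be the costly part and would set the barrier. The forecaster reasoned that nothing in an uncatalysed transfer between neutral partners would ease that cost. The transition state should be central, with H5 in mid-transfer.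

Now to the calculation. What follows is electronic energy at B3LYP-D3(BJ)/def2-SVP in the gas phase, with each barrier counted from the complex of the two partners, wherever nothing else is named. By bond order is meant the Wiberg bond order in the IAO basis.

Which atom holds H3 at the opening point, O3 or N8? At 7% of the stretch of the path in which the bonds change, the electronic energy at B3LYP-D3(BJ)/def2-SVP in the gas phase is 12.0 kcal/mol above the complex of the two partners, with H5-C4 at 1.92 Å (bond order 0.05), H3-N8 at 1.63 Å (0.15), H5-C5 at 1.11 Å (0.88), O3-H3 at 0.99 Å (0.72).

Where does the transition state lie? The transition state lies at 48% of the stretch of the path in which the bonds change. What do the four bonds look like at that saddle point? At 48% of the stretch of the path in which the bonds change, the electronic energy at B3LYP-D3(BJ)/def2-SVP in the gas phase is 28.9 kcal/mol above the complex of the two partners, with H5-C4 at 1.53 Å (bond order 0.32), H3-N8 at 1.13 Å (0.62), H5-C5 at 1.26 Å (0.60), O3-H3 at 1.39 Å (0.27). Is H5 evenly shared between its two carbons? At the transition state, H5-C5 and H5-C4 are about equally far along. And H3, between O3 and N8? At the transition state, O3-H3 and H3-N8 are about equally far along. Which of the two incoming bonds stands further on? At the transition state, H3-N8 is further along than H5-C4.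

Now the position of that saddle point: the blind forecast that the transition state would be central holds: the four forming and breaking bonds have made 51% of their change in bond order at the transition state, on average: by that measure (under 40% early, over 60% late) it is central; where it lies on the way, in per cent of the stretch, is another measure. The blind forecast that H3-N8 would change before H5-C4 along the path has the numbers leaning in its favour: they put H3-N8 ahead, though not by enough on every measure for a firm call. How many stages does the path run through? The forecast that the path would run in two stages does not hold: the path has a single stage.

How high is the saddle point? The calculation gives a barrier that comes to 35.5 kcal/mol in electronic energy above the complex of the two partners at ωB97M-V/def2-TZVP//B3LYP-D3(BJ)/def2-SVP in the gas phase. Beside it stands a barrier that comes to 28.9 kcal/mol in electronic energy above the complex of the two partners at B3LYP-D3(BJ)/def2-SVP in the gas phase. The blind forecast of 34.0 kcal/mol for the barrier in electronic energy above the complex of the two partners at B3LYP-D3(BJ)/def2-SVP in the gas phase proved 5.1 kcal/mol too high.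

What remains of H5-C5 and O3-H3 at the far end of the stretch? At 100% of the stretch of the path in which the bonds change, the electronic energy at B3LYP-D3(BJ)/def2-SVP in the gas phase is 8.6 kcal/mol above the complex of the two partners, with H5-C4 at 1.12 Å (bond order 0.86), H3-N8 at 1.02 Å (0.86), H5-C5 at 1.91 Å (0.06), O3-H3 at 1.86 Å (0.04). At 100% of that stretch the path is not yet at its end: the energy there lies 6.8 kcal/mol above the minimum at the product end of the path. Then comes a reaction energy that comes to 1.8 kcal/mol in electronic energy between the minima at the two ends of the path at B3LYP-D3(BJ)/def2-SVP in the gas phase.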